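Here is the drawing that set off the forecaster's first thought: `C1CC[CH:8]=[N+:9]([O-:3])C1.C/[CH:4]=[CH:5]\CC#N>>C[C@H:4]1[C@@H:8]2CCCC[N:9]2[O:3][C@H:5]1CC#N`.

The step drawn here, read from left to right, is a 1,3-dipolar cycloaddition of a nitrone to an alkene. Partner A is `[O-:3][N+:9]1=[CH:8]CCCC1`, which bears O3, C8 and N9, and partner B is `C/[CH:4]=[CH:5]\CC#N`, which bears C4 and C5. The forecaster reasoned at once that C8, N9 and O3 would act as the dipole and add across the double bond of partner B.

Now read the drawing with me. In partner A, C8 is double-bonded to N9. N9 carries a positive formal charge, and O3 on N9 carries a negative one. In partner B, C4 bears a methyl group and C5 bears a cyanomethyl group, and a cis double bond joins the two carbons. What must change? C8-C4 forms and O3-C5 forms, which closes a new ring through N9. C8-N9 drops to a single bond, and C4-C5 drops to a single bond.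

What did the forecaster make of the alkene? The forecaster judged it to be unactivated. It reasoned that the cyano group would be too remote to polarize the double bond. The forecaster thought that the methyl group would donate only weakly.

And the two forming bonds? The forecaster expected C8-C4 to be the shorter of the pair at the transition state. The forecaster mistook C8 for the more nucleophilic end of the dipole, which in a nitrone is the oxygen. It also reasoned that C4 with its methyl group would be easier to reach than C5 with its cyanomethyl arm.

How hard should the step be? The forecaster argued that an unactivated alkene should react slowly with this partner. It reasoned that the two substituents on the double bond would add to the cost. For the look of the transition state, the forecaster pictured a central structure with the new ring still unclosed.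

Now open the calculation, and go to the saddle point. The optimised structure has C8-C4 at 2.17 Å at the transition state. The forecast of 2.22 Å for C8-C4 is 0.05 Å longer than the calculated value and counts as a hit. What about the other contact? There you find O3-C5 at 2.11 Å. The forecast of 2.30 Å for O3-C5 is 0.19 Å longer than the calculated value. The forecast that C8-C4 would be the shorter of the pair does not hold. For scale, the closed ring has C8-C4 at 1.55 Å at the product end of the path and O3-C5 at 1.45 Å.

How far have the bonds come at the saddle point? The charges are IAO charges and the bond orders are of Wiberg's kind, in the IAO basis, at B3LYP-D3(BJ)/def2-SVP. The bond order of C8-C4 at the transition state, 0.39, and that of O3-C5, 0.34, are about the same. The two bonds drawn double in the partners carry a C8-N9 bond order of 1.34 at the transition state and a C4-C5 bond order of 1.49. Put the forming bonds on a scale from reactant to product. C8-C4 has covered 41% of the way to its product bond order, and O3-C5 has covered 36% of the way to its product bond order. On average the two forming bonds stand at 38% of their change in bond order. The path has a single stage, with a synchronicity of 0.94 at the transition state. The blind forecast that the transition state would be central does not hold: this is an early transition state.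

Now look at the charges on the atoms of one forming bond. The path opens with O3 with a charge of -0.56 e at the reactant end of the path and reaches O3 with a charge of -0.45 e at the transition state. On the alkene side, the same two points give C5 with a charge of -0.15 e at the reactant end of the path and C5 with a charge of -0.07 e at the transition state.

That leaves the energy. Unless the sentence names something else, read every energy as free energy (low modes after Grimme, 1 atm) at ωB97M-V/def2-TZVP on geometries from B3LYP-D3(BJ)/def2-SVP in the gas phase and every barrier as measured from the complex of the two partners. What does it cost to bend each partner into shape? Here the electronic distortion energy of partner A at B3LYP-D3(BJ)/def2-SVP in the gas phase, 13.8 kcal/mol, is larger than that of partner B, 9.0 kcal/mol. Now bring the two distorted partners together. The 13.8 kcal/mol of electronic energy to distort partner A, the 9.0 kcal/mol of electronic energy to distort partner B and the electronic interaction energy of -20.7 kcal/mol between them add up to the barrier of 2.1 kcal/mol in electronic energy above the separated molecules at B3LYP-D3(BJ)/def2-SVP in the gas phase. Across the whole step you have a -20.8 kcal/mol reaction energy between the minima at the two ends of the path, in free energy (low modes after Grimme, 1 atm) at ωB97M-V/def2-TZVP//B3LYP-D3(BJ)/def2-SVP in the gas phase.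

And how high is the climb from the complex? The calculation arrives at a barrier that comes to 20.2 kcal/mol above the complex of the two partners, in free energy (low modes after Grimme, 1 atm) at ωB97M-V/def2-TZVP//B3LYP-D3(BJ)/def2-SVP in the gas phase. The blind forecast of 22.0 kcal/mol for the barrier in free energy (low modes after Grimme, 1 atm) above the complex of the two partners at ωB97M-V/def2-TZVP//B3LYP-D3(BJ)/def2-SVP in the gas phase lies 1.8 kcal/mol over the calculated value and counts as a hit.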